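Two reactions as drawn: `COC(=O)C[C:9]#[N+:1][S-:4].FC(F)(F)[C:2]#[CH:3]>>COC(=O)C[c:9]1[n:1][s:4][cH:3][c:2]1C(F)(F)F` and `COC(=O)C[C:9]#[N+:1][S-:4].c1cncc([C:2]#[CH:3])c1>>COC(=O)C[c:9]1[n:1][s:4][cH:3][c:2]1-c1cccnc1`. The two reactions shown share their class: either one, taken from left to right as drawn, is a 1,3-dipolar cycloaddition of a nitrile sulfide to an alkyne.

The same nitrile sulfide stands on the left-hand side of the trifluoromethyl member and of the 3-pyridyl member: `COC(=O)C[C:9]#[N+:1][S-:4]`, a methyl ester with a methylene carbon on C9, C9 triple-bonded to N1, and S4 on N1, with a formal plus charge on N1 and a formal minus charge on S4. The second molecule on the left is a terminal alkyne with its triple bond between C2 and C3: `FC(F)(F)[C:2]#[CH:3]` in the trifluoromethyl member, `c1cncc([C:2]#[CH:3])c1` in the 3-pyridyl member. Each right-hand side is one molecule built on a five-membered ring: `COC(=O)C[c:9]1[n:1][s:4][cH:3][c:2]1C(F)(F)F` for the trifluoromethyl member, `COC(=O)C[c:9]1[n:1][s:4][cH:3][c:2]1-c1cccnc1` for the 3-pyridyl member. Read round that ring, the atoms are C9, N1, S4, C3 and C2, and C2 is bonded back to C9. Two bonds are new in both reactions: C9-C2 and S4-C3. Gone are the triple bonds C9-N1 and C2-C3: each is a ring bond on the right-hand side. The formal charges on N1 and S4 are gone as well. The one group that is changed is the group on C2: a trifluoromethyl group in the trifluoromethyl member, and a 3-pyridyl group, joined through a ring carbon, in the 3-pyridyl member. On both sides it sits on C2, an atom whose bonds change, and on the right-hand side C2 has C9 and C3 as its ring neighbours.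

Either member's reaction energy is a difference between the separate, relaxed molecules of the two sides: right-hand side less left-hand side; the four numbers rest on the structures optimised in the gas phase; only the medium changes; the reaction energies stay electronic and at B3LYP-D3(BJ)/def2-SVP; reaction energies are ranked with their signs, the more negative being the lower, and not ranked at 1.0 kcal/mol or less apart. In the gas phase, -90.5 kcal/mol is computed as the reaction energy of the trifluoromethyl member, -83.9 kcal/mol as that of the 3-pyridyl member: a difference of 6.6 kcal/mol, and the trifluoromethyl member lies lower. For the reaction energy in a conductor-like polarizable continuum model of acetonitrile the calculation returns -85.8 kcal/mol for the trifluoromethyl member and -78.4 kcal/mol for the 3-pyridyl member; the two differ by 7.4 kcal/mol, with the trifluoromethyl member the lower. The 3-pyridyl member's reaction energy less the trifluoromethyl member's equals the energy of an exchange on paper, in which the 3-pyridyl member's reaction runs forwards and the trifluoromethyl member's backwards. The shifts from the gas phase to the conductor-like model of acetonitrile are +4.7 kcal/mol (the trifluoromethyl member) and +5.5 kcal/mol (the 3-pyridyl member); with its sign, the difference is +6.6 kcal/mol before and +7.4 kcal/mol after the change, 0.8 kcal/mol apart. The count for this class covers 363 pairs built from 281 reactions: a pair's difference changes by a median of 0.4 kcal/mol, against 3.5 kcal/mol for a reaction energy alone, both as sizes; in eight pairs out of ten the change is 1.0 kcal/mol or less; 186 pairs can be ranked in the gas phase, and in the conductor-like model of acetonitrile the ranking is unchanged in 168, reversed in 6 and lost, as too close, in 12; this pair is part of that count. On a further pair from this class, take the difference in the conductor-like model of acetonitrile to be its value in the gas phase: within 1.0 kcal/mol of that value eight times out of ten; in 168 of the 186 ranked pairs the lower member stays the same; the 0.4 kcal/mol of a difference compares with 3.5 kcal/mol for a reaction energy on its own: at least double; what is measured is the change of medium, not the error of the continuum model. In this pair the difference changes by 0.8 kcal/mol, within the rule's 1.0 kcal/mol; the trifluoromethyl member stays the lower member, in the gas phase and in the conductor-like model of acetonitrile.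

How often such an estimate holds was counted on some computed cases of the class; for further cases it may hold less often.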